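The drawn structures set two molecules side by side: `CC1(C)C(N)=N[C@](C)(c2cc(/C=C(\F)c3cnc(OC[C:1]#[CH:3])cn3)ccc2F)CS1(=O)=O.Fc1ccc(C[N:4]=[N+:6]=[N-:7])cc1>>CC1(C)C(N)=N[C@](C)(c2cc(/C=C(\F)c3cnc(OC[c:1]4[cH:3][n:4](Cc5ccc(F)cc5)[n:6][n:7]4)cn3)ccc2F)CS1(=O)=O`. The substrate is large, but the reacting atoms lie at one end of it. C1 and C3 are the two alkyne carbons. C1 carries the oxymethylene group that links the alkyne through oxygen to the pyrazine ring, and C3 carries the terminal hydrogen. In the fluorobenzyl azide, N4 bears the benzyl group, N6 is the central nitrogen and N7 is the terminal one. The product contains a new five-membered triazole ring. The drawing shows C3-N4 and C1-N7 as the new bonds. This is a cycloaddition of an azide to a terminal alkyne that gives the 1,4-triazole.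

The forecaster had the drawings, the bonds that change, the method and what was asked, but no number. The forecaster reasoned that neither partner was strongly activated. It reasoned that the remote fluoroalkene, pyrazine and sulfonyl amidine groups should have no direct electronic role. The forecaster expected bending the azide and the alkyne away from linearity to be the main cost. It thought that dispersion contact between the fluorobenzyl ring and the pyrazine or aryl part of the substrate could stabilise the transition state. The forecaster concluded that this contact should bring the barrier down from the value for small partners. For the geometry, the forecaster reasoned that a strongly exothermic step should have an early transition state with both forming bonds long. It expected the contact between the substituted nitrogen N4 and the terminal carbon C3 to be a little shorter. The forecaster expected C1-N7 to be the longer contact, joining the substituted alkyne carbon and the terminal azide nitrogen.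

A neural network potential named OrbMol v2 yielded structures and energies. The potential was built to copy ωB97M-V/def2-TZVPD. Energies and geometries both carry a correction from a small network taught on similar steps at the potential's target DFT level. Energies are gas-phase electronic energy, counted from the separate molecules. The step as drawn has a -80.9 kcal/mol reaction energy between the isolated, relaxed molecules of both sides. For the climb to the transition state, the calculation arrives at a barrier of 15.2 kcal/mol. The blind forecast of 17.0 kcal/mol for the barrier was 1.8 kcal/mol too high. One initial conformer stands behind the barrier.

Turning to the bonds themselves, charges and Wiberg bond orders were taken from GFN2-xTB. Among the bonds present in the reactants, the transition state has a bond order of 2.58 for C3-C1 at the transition state, a bond order of 1.46 for N4-N6 and a bond order of 2.10 for N6-N7. The two forming bonds show a bond order of 0.28 for C3-N4 and a bond order of 0.25 for C1-N7. The triazole ring of the product has a C3-N4 length of 1.34 Å at the path's product end and C1-N7 measuring 1.36 Å at the product end of the path. On the side of the terminal carbon, the optimised transition state has a C3-N4 distance of 2.09 Å at the transition state. The forecast of 2.16 Å for C3-N4 proved 0.07 Å too long. On the side of the internal carbon, the same structure has C1-N7 measuring 2.22 Å in the transition structure. The guess of 2.23 Å for C1-N7 ended up 0.01 Å too long.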